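`c1ccc([N-:3][N+:5]#[CH:7])cc1.C[C:1]#[C:8]Br>>C[c:1]1[cH:7][n:5][n:3](-c2ccccc2)[c:8]1Br`

`c1ccc([N-:3][N+:5]#[CH:7])cc1.C[C:1]#[C:8]CO>>C[c:1]1[cH:7][n:5][n:3](-c2ccccc2)[c:8]1CO`

Each of the two reactions drawn here, read from left to right, is a 1,3-dipolar cycloaddition of a nitrile imine to an alkyne.

The single change between the two structures lies on C8 of the alkyne: the bromo member carries a bromine atom there, and the hydroxymethyl member carries a hydroxymethyl group, a methylene carbon bearing a hydroxyl group. The other alkyne carbon, C1, carries a methyl group in both. The partner is the same molecule in both reactions: a nitrile imine whose chain runs through C7, N5 and N3. C7 bears one hydrogen and is drawn with a triple bond to N5, which has a positive formal charge; N3 has a negative formal charge and bears a phenyl ring. Two bonds form in each reaction, C7-C1 and N3-C8, and no bond breaks. The triple bonds C1-C8 and C7-N5 of the reactants are drawn as ring bonds in the products. The changed group stands directly on C8, a reacting atom at one end of the new bond N3-C8. Each product is a pyrazole, a five-membered ring of N3, N5, C7, C1 and C8, with the phenyl ring on N3, the hydrogen on C7 and the methyl group on C1.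

The geometries come from B3LYP-D3(BJ)/def2-SVP for both levels; which barrier is the lower is said only for gaps over 1.0 kcal/mol; every barrier below is an electronic energy in the gas phase; the zero of both barriers is the separated molecules.

For the bromo member the barrier at M06-2X/def2-TZVP is 12.7 kcal/mol, for the hydroxymethyl member it is 7.9 kcal/mol: the two lie 4.8 kcal/mol apart, and the hydroxymethyl member has the lower barrier.

At ωB97M-V/def2-TZVP, the bromo member has a barrier of 10.9 kcal/mol and the hydroxymethyl member one of 6.5 kcal/mol; the hydroxymethyl member's is the lower by 4.4 kcal/mol.

The change from M06-2X/def2-TZVP to ωB97M-V/def2-TZVP moves the bromo member's barrier by -1.8 kcal/mol and the hydroxymethyl member's by -1.4 kcal/mol; the gap between the two, counted as the hydroxymethyl member's barrier less the bromo member's, changes from -4.8 kcal/mol to -4.4 kcal/mol, by 0.4 kcal/mol.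

Among 209 counted pairs that 212 reactions of the class form, barriers move by 1.5 kcal/mol in the median, gaps by 0.2 kcal/mol, each taken without its sign; in eight of ten pairs the gap moves by 0.4 kcal/mol at most; where the gap is called at M06-2X/def2-TZVP, in 122 pairs, the order holds at ωB97M-V/def2-TZVP in 111, turns in none and is too close to call in 11; this pair is among those counted.

For a further pair of this class, the gap at M06-2X/def2-TZVP carries over to ωB97M-V/def2-TZVP as it is, within 0.4 kcal/mol in eight cases of ten; a single barrier is another matter: its median move, 1.5 kcal/mol, is at least twice the gap's, 0.2 kcal/mol; these numbers leave aside how near either level comes to the truth.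

With 0.4 kcal/mol, the move of this pair's gap lies within the allowance of 0.4 kcal/mol; the hydroxymethyl member has the lower barrier at M06-2X/def2-TZVP and at ωB97M-V/def2-TZVP alike: the order holds.

How often such an estimate holds was counted on some computed cases of the class; for further cases it may hold less often.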